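`CCOC(=O)/[CH:3]=[CH:2]/[O:1][CH2:9][C:6]#[CH:8]>>CCOC(=O)[C@H:3]([CH:8]=[C:6]=[CH2:9])[CH:2]=[O:1]`

`FC(F)(F)c1ccc(/[CH:3]=[CH:2]/[O:1][CH2:9][C:6]#[CH:8])cc1>>FC(F)(F)c1ccc([C@@H:3]([CH:8]=[C:6]=[CH2:9])[CH:2]=[O:1])cc1`

Taken from left to right as drawn, the one reaction is a propargyl Claisen-type [3,3]-sigmatropic rearrangement to an allene and so is the other.

One group separates the two drawings: the ethoxycarbonyl member has an ethoxycarbonyl group on C3, and the 4-(trifluoromethyl)phenyl member has a 4-(trifluoromethyl)phenyl ring in that place. On the left-hand side of each reaction stands an open-chain ether. Its oxygen O1 links the alkene carbon C2 to the methylene carbon C9, C2 is double-bonded to C3, and C9 carries the alkyne, with C6 triple-bonded to the terminal carbon C8. On the right-hand side stands an aldehyde with C2 as its carbonyl carbon and O1 as its oxygen. C3 is now a saturated carbon joined to C2, to the varied group and to an allene, which runs from C8 through C6 to the methylene end C9.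

In both members, C3-C8 forms and O1-C9 breaks. C2-O1 rises to a double bond, and so does C9-C6. C3-C2 drops to a single bond, and C6-C8 drops from a triple to a double bond.

The varied group sits on C3 on both sides, directly on an atom whose bonds change. In the ethoxycarbonyl member, its carbonyl carbon is the atom bonded to C3, and the ethyl end lies further off. In the 4-(trifluoromethyl)phenyl member, a ring carbon is bonded to C3, and the trifluoromethyl group lies further off, at the opposite ring position.

What is compared throughout is the reaction energy at B3LYP-D3(BJ)/def2-SVP in the gas phase; the structures of reactants and products were optimised once, at B3LYP-D3(BJ)/def2-SVP, and their harmonic frequencies come from that level too; a difference of 1.0 kcal/mol or less is too close to call; above that, the lower reaction energy is the more negative or less positive one; one definition serves both members: right-hand side less left-hand side, taken between the reactant and the product, each at its lowest located minimum; free energy is meant at 298.15 K, with each molecule as an ideal gas at 1 atm.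

Taken in electronic energy, the reaction energy is -15.9 kcal/mol in the ethoxycarbonyl member's case and -19.0 kcal/mol in the 4-(trifluoromethyl)phenyl member's: a difference of 3.1 kcal/mol, and the 4-(trifluoromethyl)phenyl member lies lower.

The ethoxycarbonyl member has a reaction energy of -18.2 kcal/mol in free energy, the 4-(trifluoromethyl)phenyl member one of -20.4 kcal/mol: a difference of 2.2 kcal/mol, and the 4-(trifluoromethyl)phenyl member lies lower.

Subtracting the ethoxycarbonyl member's reaction energy from the 4-(trifluoromethyl)phenyl member's gives the energy of a formal exchange: the 4-(trifluoromethyl)phenyl member's reaction forwards, the ethoxycarbonyl member's backwards.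

Between electronic energy and free energy the shifts in reaction energy are -2.3 kcal/mol for the ethoxycarbonyl member, -1.4 kcal/mol for the 4-(trifluoromethyl)phenyl member; the difference reads -3.1 kcal/mol in electronic energy and -2.2 kcal/mol in free energy and so changes by 0.9 kcal/mol.

Within the class (79 counted pairs from 54 reactions), this change of the kind of energy shifts a reaction energy by 1.2 kcal/mol and the difference within a pair by 0.9 kcal/mol, median sizes; in eight pairs out of ten the difference changes by at most 1.5 kcal/mol; ranking is possible in electronic energy for 69 pairs: in free energy the ranking comes out the same in 67, opposite in none, too close to call in 2; this pair is part of that count.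

If a further pair from the class is to be judged, estimate the difference in free energy by the one in electronic energy; eight times out of ten the two lie within 1.5 kcal/mol; in 67 of the 69 ranked pairs the lower member stays the same; the 0.9 kcal/mol of a difference compares with 1.2 kcal/mol for a reaction energy on its own: larger, though not double; the accuracy of the harmonic treatment is not what these counts test.

In this pair the difference changes by 0.9 kcal/mol, within the rule's 1.5 kcal/mol; the 4-(trifluoromethyl)phenyl member stays the lower member, in electronic energy and in free energy.

How often such an estimate holds was counted on some computed cases of the class; for further cases it may hold less often.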